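`C[C:4]1(C)[CH:1]=[CH:8][C:2](c2ccccc2Cl)=[CH:6][S:9]1`

Two methyl groups sit on C4, the saturated ring carbon bonded to S9, and a phenyl ring with a chlorine atom ortho to its point of attachment sits on C2, the neighbour of C6. The step as drawn is `C[C:4]1(C)[CH:1]=[CH:8][C:2](c2ccccc2Cl)=[CH:6][S:9]1>>C[C:4](C)=[CH:1]/[CH:8]=[C:2](/c1ccccc1Cl)[CH:6]=[S:9]`. The step drawn here, read from left to right, is a six-electron ring opening of a 2H-thiopyran, in which the bond from sulfur to the saturated ring carbon breaks, to an open-chain thiocarbonyl compound with a cis middle double bond. The reactant has a six-membered ring of five carbon atoms and one sulfur atom, and it carries no formal charge. S9 is bonded to C4 and to C6, and the ring continues from C4 through C1, C8 and C2 back to C6. C1-C8 and C2-C6 are drawn as double bonds, linked through the single bond C8-C2, and C1, C8 and C6 each bear one hydrogen atom. C4 has four single bonds and no hydrogen atom, and C2 has no hydrogen atom either. S9-C4 breaks, and the ring opens. C4-C1 rises to a double bond, C1-C8 drops to a single bond, C8-C2 rises to a double bond, C2-C6 drops to a single bond, and S9-C6 rises to a double bond. New in the product is an open chain with a thiocarbonyl end at S9, whose sulfur now has C6 as its one neighbour, and an alkene end at C4. Electronic energies in the gas phase, barriers from the reactant at its lowest located minimum; both levels on geometries from B3LYP-D3(BJ)/def2-SVP. +0.1 kcal/mol: by so much this step's barrier moves from B3LYP/def2-SVP, 23.6 kcal/mol, to B3LYP-D3(BJ)/def2-SVP, 23.7 kcal/mol. The median move among 290 steps of its class computed alike is +0.1 kcal/mol; eight of ten moves range from -0.1 kcal/mol to +0.5 kcal/mol: this step lies inside that span. Little comes from the class's median move, +0.1 kcal/mol, so look to the allowance; what carries over to a next step computed alike is the barrier at B3LYP/def2-SVP plus the class's median, with an allowance of 0.4 kcal/mol, as an estimate of the barrier at B3LYP-D3(BJ)/def2-SVP: eight of ten or more of the steps counted came within the allowance. If nothing is added, this step's barrier at B3LYP/def2-SVP is 0.1 kcal/mol off the one at B3LYP-D3(BJ)/def2-SVP; the sum comes to 23.7 kcal/mol with the median, 0.0 kcal/mol away: within the allowance. The 290 steps counted include this step. This step's barrier is better taken from ωB97M-V/def2-TZVP, which on the same geometries gives 31.9 kcal/mol.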